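Let us start with the bonds, and you can follow them on the labelled drawings. The two starting molecules are `O=[C:2]=[CH:6]Cl` and `C[C:7]1=[CH:8]C1`. In the chlorinated partner, C2 carries the oxygen and C6 carries the chlorine and a hydrogen. In the ring partner, C7 bears the methyl group and C8 bears a hydrogen, and the two are joined by the double bond of a three-membered ring.

What can these four carbons do with each other? They can close a four-membered ring, and there are two ways of pairing them. On path 2, C6-C7 forms and C2-C8 forms. The whole change is `O=[C:2]=[CH:6]Cl.C[C:7]1=[CH:8]C1>>C[C@@:7]12C[C@@H:8]1[C:2](=O)[C@H:6]2Cl`. In its product `C[C@@:7]12C[C@@H:8]1[C:2](=O)[C@H:6]2Cl` the chlorine-bearing carbon is attached to the methyl-bearing carbon. On path 1 the pairing is turned round: C6-C8 forms and C2-C7 forms. That gives `C[C@]12C[C@H]1[C@H](Cl)C2=O`, where the carbonyl carbon is attached to the methyl-bearing carbon.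

In the drawings C6-C2 drops to a single bond on either path. The double bond of the small ring becomes single too, and the small ring itself stays closed, so both products are bicyclic.

That leaves you with three questions. Do the two new bonds of each path close to the same extent at the saddle point? How high is each barrier? And do the two products differ in energy?

Take path 2 to its saddle point. How close have the carbons come? The optimised structure shows lengths of 2.79 Å for C6-C7 and 1.88 Å for C2-C8 at the transition state of path 2. Distances are one measure and bond orders are another, and a convention is needed here: by bond order is meant the Wiberg bond order in the IAO basis, at B3LYP-D3(BJ)/def2-SVP. On that measure, C2-C8 stands at 43% of its change in bond order at the transition state of path 2, while C6-C7 stands at 14% of its change in bond order. As for the sequence, C2-C8 is further along than C6-C7 at the transition state of path 2.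

Now turn to path 1 and ask the same things. Its saddle point has lengths of 2.83 Å for C6-C8 and 1.74 Å for C2-C7 at the transition state of path 1. In bond order, C2-C7 stands at 59% of its change in bond order, and C6-C8 stands at 16% of its change in bond order. You can read the sequence from that pair: at the transition state of path 1, C6-C8 is less advanced than C2-C7. Notice which atom is involved each time: the bond in question starts at C2, the carbonyl carbon, on both paths. Where along the way do these saddle points lie? According to the calculation, the transition state is early in both paths.

Now you need energies, and before any of them a word on conventions: the level is ωB97M-V/def2-TZVP//B3LYP-D3(BJ)/def2-SVP in the gas phase and the energies are given in electronic energy, unless something else is named; a barrier is counted from the separated molecules.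

Do the products tell the two paths apart? Computed for both, the reaction energy in electronic energy between the separate, relaxed molecules of the two sides at ωB97M-V/def2-TZVP//B3LYP-D3(BJ)/def2-SVP in the gas phase on path 1, -59.5 kcal/mol, and that on path 2, -59.6 kcal/mol, are about the same.

What about the barriers, counted from the common zero? Here the calculation finds that going from path 1 to path 2 lowers the barrier in electronic energy above the separated molecules at ωB97M-V/def2-TZVP//B3LYP-D3(BJ)/def2-SVP in the gas phase by 5.6 kcal/mol, from 15.8 kcal/mol to 10.2 kcal/mol. The verdict comes with it: path 2 is favoured over path 1, of the paths computed.

One more thing you may ask: what do the barriers look like at the level used for the geometries themselves? There, the barrier in electronic energy above the separated molecules at B3LYP-D3(BJ)/def2-SVP in the gas phase on path 2, 5.7 kcal/mol, is lower than that on path 1, 8.7 kcal/mol.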